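Notes for later, starting at the reactant end of the path. Two partners are in play here, `[BH3-][N@@H+](C)C1CC1` and `O=C=O`, and the step as drawn, with labels on the reacting atoms, is `C[N@@H+:1](C1CC1)[BH3-:5].O=[C:7]=[O:3]>>C[N:1](C1CC1)[BH2:5].O=[CH:7][OH:3]`. The step drawn here, read from left to right, is a transfer of two hydrogens from an amine borane to carbon dioxide.

Left side first. N1 carries four groups: a methyl group, a cyclopropyl ring, the hydrogen H1 and the boron B5, and the drawing puts a formal plus charge on N1 and a formal minus charge on B5. B5 carries three hydrogens, and H5 is the one that moves. In the other partner, C7 has two double bonds to oxygen, and O3 is the labelled oxygen.

On the right side, N1 and B5 are still joined, neither has a formal charge, and B5 is left with two hydrogens. The former H1 now stands on O3, and the former H5 stands on C7. The methyl group and the cyclopropyl ring stay untouched in the drawing, and the unlabelled oxygen keeps its double bond to C7. So the bonds to read are these: H1-N1 and B5-H5 break, H1-O3 and H5-C7 form, and C7-O3 drops to a single bond. One hydrogen leaves nitrogen and ends on oxygen; the other leaves boron and ends on carbon.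

Two conventions for these notes. Unless the sentence names something else, read every energy as electronic energy at B3LYP-D3(BJ)/def2-SVP in the gas phase and every barrier as measured from the complex of the two partners. Also, by bond order is meant the Wiberg bond order in the IAO basis.

Now the path. Watch H1 with N1 and O3, and H5 with B5 and C7: once 24% of the stretch of the path in which the bonds change lies behind, the electronic energy at B3LYP-D3(BJ)/def2-SVP in the gas phase has come to 14.1 kcal/mol above the complex of the two partners; H1-O3 measures 1.59 Å (bond order 0.11), H5-C7 measures 1.74 Å (0.14), H1-N1 measures 1.03 Å (0.77), B5-H5 measures 1.25 Å (0.81).

Where does the transition state lie? 55% of the stretch of the path in which the bonds change lies before the transition state. How far have the bond changes come there? Judged by how far the bond changes have come at the transition state, 59% on average (under 40% early, over 60% late), the transition state is central; the per cent of the stretch says where it lies on the way, which is another measure. How high is that saddle point? The climb comes out as a barrier of 22.5 kcal/mol in electronic energy above the complex of the two partners at B3LYP-D3(BJ)/def2-SVP in the gas phase, and as a barrier of 28.1 kcal/mol in electronic energy above the complex of the two partners at ωB97M-V/def2-TZVP//B3LYP-D3(BJ)/def2-SVP in the gas phase.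

Do H1-O3 and H1-N1 change together or one after the other? Along the path H1-O3 and H1-N1 change together, and at the transition state, H1-O3 and H1-N1 are about equally far along. For the whole step, the path has a single stage.

Where does H1-N1 stand at the transition state beside the bonds to H5? At the transition state, H1-N1 is less advanced than H5-C7, and at the transition state, H1-N1 is less advanced than B5-H5. For the pair at H5 itself, B5-H5 and H5-C7 are about equally far along at the transition state.

Keep an eye on H1 and H5 beyond the transition state: once 74% of the stretch of the path in which the bonds change lies behind, the electronic energy at B3LYP-D3(BJ)/def2-SVP in the gas phase has come to 15.7 kcal/mol above the complex of the two partners; H1-O3 measures 1.00 Å (bond order 0.71), H5-C7 measures 1.13 Å (0.79), H1-N1 measures 1.64 Å (0.14), B5-H5 measures 1.72 Å (0.13).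

The point at 74% of that stretch is not the path's end: its energy stands 11.5 kcal/mol above the minimum at the product end of the path. The calculation gives a 4.2 kcal/mol reaction energy in electronic energy between the minima at the two ends of the path at B3LYP-D3(BJ)/def2-SVP in the gas phase.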